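Start with the drawn reaction: `COc1cccc(CC[S@@H+:7][SiH2-:6])c1>>COc1cccc(CC[S:7][SiH3:6])c1`. What do you see at the reacting atoms? S7 carries H7 and a positive formal charge, and its neighbour Si6 carries a negative formal charge. Which bonds must change? Si6-H7 forms and S7-H7 breaks, in the same step, with H7 passing from S7 to Si6.

Now follow the chain on S7. Two methylene groups lead away from the sulfur, and at their end stands the 3-methoxyphenyl group. The second reaction starts from `FC(F)(F)CC[SH+:7][SiH2-:6]`, where a trifluoromethyl group stands at the end of the same chain. Nothing else in the drawing changes. Where, then, is the change? It sits on no atom that gains or loses a bond, and on no neighbour of one; it sits further off, with two methylene groups between it and S7.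

That leaves you with two open questions. What does this change do to the barrier? And what does it do at the atoms that react?

Take the energy question to begin with. The level is ωB97M-V/def2-TZVP//B3LYP-D3(BJ)/def2-SVP in the gas phase, the energies are given in electronic energy and a barrier is counted from the reactant at its lowest located minimum, unless something else is named. How high is the barrier in each member? Going from the 3-methoxyphenyl member to the trifluoromethyl member lowers the barrier in electronic energy above the reactant at its lowest located minimum at ωB97M-V/def2-TZVP//B3LYP-D3(BJ)/def2-SVP in the gas phase by 2.1 kcal/mol, from 20.7 kcal/mol to 18.6 kcal/mol.

Now you look at each transition state. By bond order is meant the Wiberg bond order in the IAO basis, by charge the IAO charge, at B3LYP-D3(BJ)/def2-SVP. The varied group hangs on the chain of S7. The bond to ask about now is S7-H7, and then Si6-H7. How do these two bonds stand in the 3-methoxyphenyl member? S7-H7 and Si6-H7 are about equally far along at the transition state of the 3-methoxyphenyl member. And in the trifluoromethyl member? At the transition state of the trifluoromethyl member, Si6-H7 and S7-H7 are about equally far along.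

Put the two saddle points side by side on several measures at once, and you find this: the two members are about the same in the mean share of their change in bond order that the two forming and breaking bonds have made, the charge on Si6, the charge on H7 and the synchronicity, all at the transition state.

Is there anything at the reacting atoms that tells the two apart? Go back to S7, the atom that carries the chain. The charge on S7 at the transition state of the 3-methoxyphenyl member, -0.06 e, is more negative than that at the transition state of the trifluoromethyl member, -0.02 e.

Where does the step end? You can read that off the drawings: `COc1cccc(CC[S:7][SiH3:6])c1` and `FC(F)(F)CC[S:7][SiH3:6]`, with the former H7 on Si6 and both formal charges gone. And the energy of that end point? The reaction energy in electronic energy between the reactant and the product, each at its lowest located minimum at ωB97M-V/def2-TZVP//B3LYP-D3(BJ)/def2-SVP in the gas phase for the 3-methoxyphenyl member, -44.8 kcal/mol, and that for the trifluoromethyl member, -45.4 kcal/mol, are about the same.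

One last question: how far does the effect on the barrier hang on the level? The barrier in electronic energy above the reactant at its lowest located minimum at B3LYP-D3(BJ)/def2-SVP in the gas phase for the trifluoromethyl member, 14.7 kcal/mol, is lower than that for the 3-methoxyphenyl member, 16.1 kcal/mol.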